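In the furan `CS[c:9]1o[cH:6][cH:8][cH:7]1`, C9 carries the methylthio group and stands next to the ring oxygen, and C6 on the other side of that oxygen carries a hydrogen. The aldehyde `c1cc(C[CH:1]=[O:3])co1` has its carbonyl carbon C1 bound to a hydrogen and to a methylene group that leads to a second furan ring. The step as drawn is `CS[c:9]1o[cH:6][cH:8][cH:7]1.c1cc(C[CH:1]=[O:3])co1>>CS[C@:9]12O[C@H:6]([CH:8]=[CH:7]1)[O:3][C@H:1]2Cc1ccoc1`.

The step drawn here, read from left to right, is a hetero-Diels-Alder reaction of a diene with a heterodienophile.

Two bonds form, C9-C1 and C6-O3, and C1-O3 drops to a single bond. C9-C7 and C8-C6 drop to single bonds while C7-C8 rises to a double bond, and the furan oxygen bridges C9 and C6 in the product. At the exo saddle point the reacting atoms form a ring of six atoms.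

From the structures one would expect a demanding step. The furan ring would have to surrender its special stabilisation, and the strong, polarised carbonyl pi bond would have to break. The forecaster reasoned that an aldehyde would be a sluggish partner for a neutral diene without an acid activator. The forecaster thought that the methylthio group on C9 would help somewhat. The forecaster concluded that the step would remain demanding. The forecaster reasoned that the two new bonds would have to pay for both lost pi bonds and the furan stabilisation. It thought the bicyclic skeleton would eat much of the gain, and it expected the reaction to end downhill of the separated molecules.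

Unless something else is named, an energy here is an electronic energy at ωB97M-V/def2-TZVP on geometries from B3LYP-D3(BJ)/def2-SVP in the gas phase and a barrier is counted from the separated molecules. The calculation arrives at a 28.0 kcal/mol barrier in electronic energy above the separated molecules at ωB97M-V/def2-TZVP//B3LYP-D3(BJ)/def2-SVP in the gas phase. On the height of the climb, the blind forecast of 32.0 kcal/mol for the barrier in electronic energy above the separated molecules at ωB97M-V/def2-TZVP//B3LYP-D3(BJ)/def2-SVP in the gas phase was 4.0 kcal/mol too high.

With other levels on the same structures, the barrier in electronic energy above the separated molecules in the gas phase, always with the saddle point and the minima on both sides as optimised at B3LYP-D3(BJ)/def2-SVP, comes to 25.6 kcal/mol at B3LYP-D3(BJ)/def2-SVP, 33.8 kcal/mol at B3LYP/6-31G(d), 27.0 kcal/mol at M06-2X/6-311+G(d,p), 24.7 kcal/mol at M06-2X/6-31G(d) and 28.0 kcal/mol at ωB97M-V/def2-TZVP. Set against the level that supplied the geometries, from B3LYP-D3(BJ)/def2-SVP to B3LYP/6-31G(d)//B3LYP-D3(BJ)/def2-SVP the barrier, counted from the separated molecules, rises by 8.2 kcal/mol; both barriers are in electronic energy in the gas phase. On the same geometries, from B3LYP-D3(BJ)/def2-SVP to M06-2X/6-311+G(d,p)//B3LYP-D3(BJ)/def2-SVP the barrier, counted from the separated molecules, rises by 1.4 kcal/mol; both barriers are in electronic energy in the gas phase. Finally, from B3LYP-D3(BJ)/def2-SVP to M06-2X/6-31G(d)//B3LYP-D3(BJ)/def2-SVP the barrier, counted from the separated molecules, moves by 0.9 kcal/mol: the two values count as about the same; both barriers are in electronic energy in the gas phase.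

The path has a reaction energy of 7.4 kcal/mol in electronic energy between the minima at the two ends of the path at ωB97M-V/def2-TZVP//B3LYP-D3(BJ)/def2-SVP in the gas phase. The geometry level gives a reaction energy of 13.6 kcal/mol in electronic energy between the minima at the two ends of the path at B3LYP-D3(BJ)/def2-SVP in the gas phase. The two sides show a reaction energy of 0.8 kcal/mol in electronic energy between the separate, relaxed molecules of the two sides at ωB97M-V/def2-TZVP//B3LYP-D3(BJ)/def2-SVP in the gas phase. The blind forecast of -3.0 kcal/mol for the reaction energy in electronic energy between the separate, relaxed molecules of the two sides at ωB97M-V/def2-TZVP//B3LYP-D3(BJ)/def2-SVP in the gas phase was 3.8 kcal/mol too low.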